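The forecaster judged the aldehyde a reluctant partner on first seeing the structures. The step as drawn is `F/[CH:4]=[CH:8]/[CH:1]=[CH2:7].N#Cc1cccc([CH:6]=[O:2])c1>>N#Cc1cccc([C@H:6]2[CH2:7][CH:1]=[CH:8][C@H:4](F)[O:2]2)c1`. As drawn, from left to right, this step is a hetero-Diels-Alder reaction of a diene with a heterodienophile. Partner A is `[CH2:7]=[CH:1]/[CH:8]=[CH:4]/F`, which bears C1, C4, C7 and C8, and partner B is `N#Cc1cccc([CH:6]=[O:2])c1`, which bears O2 and C6.

What can be read off the drawing before anything is computed? C4 carries the fluorine, C7 is the unsubstituted end of the chain, and C6 is the carbonyl carbon, attached to the aryl ring that holds the cyano group. Two bonds form, C7-C6 and C4-O2, and they close a ring of six atoms. C1-C8 rises to a double bond, while C7-C1 and C8-C4 drop to single bonds, and C6-O2 drops to a single bond. Three things now have to be known: how long the new bonds are at the saddle point, how high the climb to the saddle point is, and where on the path the saddle point lies.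

The forecaster reasoned that C6 would be the electrophilic end of the carbonyl group. It thought the cyano group would sharpen that character by drawing density out of the ring. It reasoned that C7 would be the most nucleophilic carbon of partner A, and that C7-C6 should therefore be comparatively short at the saddle point. The fluorine on C4 should make that carbon a poorer partner for the weakly nucleophilic oxygen, so C4-O2 should stay long. For the height of the climb, the forecaster reasoned that an aldehyde would be a poor dienophile and that partner A would be only modestly activated. It expected no real help from the fluorine and only slight help from the cyano group. The forecaster concluded that the saddle point should lie in the central region of the path, given two unequal bonds and a moderate release of energy.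

Is there a single saddle point to speak of, and what does the path look like? The calculated exo structure has a single imaginary frequency of 498i cm-1, and along the path the bonds change in one stage. Of the stretching of the two forming bonds in the imaginary mode, C7-C6 makes up 60%.

How long is the carbon-carbon contact at that point? The optimised structure has C7-C6 measuring 2.11 Å at the transition state. The forecast of 2.05 Å for C7-C6 is 0.06 Å shorter than the calculated value and counts as a hit.

And the contact to oxygen? The same structure shows C4-O2 measuring 1.97 Å. The forecast of 2.45 Å for C4-O2 is 0.48 Å longer than the calculated value. For scale, the path ends with C7-C6 measuring 1.53 Å at the product end of the path and C4-O2 measuring 1.38 Å.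

Now the energies, and what each of them means has to be fixed: unless the sentence names something else, read every energy as electronic energy with zero-point energy at ωB97X-D/def2-TZVP on geometries from B3LYP-D3(BJ)/def2-SVP in the gas phase and every barrier as measured from the separated molecules. Which frontier pairing lies closer in energy? The gap from the HOMO of partner A to the LUMO of partner B at B3LYP-D3(BJ)/def2-SVP, 3.9 eV, is smaller than the gap from the HOMO of partner B to the LUMO of partner A at B3LYP-D3(BJ)/def2-SVP, 6.7 eV. What does it cost to bring the partners into the geometry of the saddle point? Here the electronic distortion energy of partner A at B3LYP-D3(BJ)/def2-SVP in the gas phase, 26.0 kcal/mol, is larger than that of partner B, 11.9 kcal/mol. Against that cost stands an electronic interaction energy of -20.3 kcal/mol between the two distorted partners at the transition state at B3LYP-D3(BJ)/def2-SVP in the gas phase. The electronic climb comes out as a barrier of 17.7 kcal/mol at B3LYP-D3(BJ)/def2-SVP in the gas phase, in electronic energy, above the separated molecules. The climb that counts here comes to a barrier of 26.0 kcal/mol at ωB97X-D/def2-TZVP//B3LYP-D3(BJ)/def2-SVP in the gas phase, in electronic energy with zero-point energy, above the separated molecules. The blind forecast of 30.0 kcal/mol for the barrier in electronic energy with zero-point energy above the separated molecules at ωB97X-D/def2-TZVP//B3LYP-D3(BJ)/def2-SVP in the gas phase lies 4.0 kcal/mol over the calculated value. The far end of the path lies at a reaction energy of -26.6 kcal/mol at ωB97X-D/def2-TZVP//B3LYP-D3(BJ)/def2-SVP in the gas phase, in electronic energy with zero-point energy, between the separate, relaxed molecules of the two sides.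

Where, then, does the saddle point stand between the two ends? The bond orders are of Wiberg's kind, in the IAO basis, at B3LYP-D3(BJ)/def2-SVP. In the calculation, the bond order of C7-C6 at the transition state, 0.43, is larger than that of C4-O2, 0.36. C7-C6 has covered 44% of the way to its product bond order at the transition state, and C4-O2 has covered 35% of the way to its product bond order. The bonds of the old framework stand at a bond order of 1.44 for C1-C8, a bond order of 1.42 for C7-C1 and a bond order of 1.37 for C8-C4. The two forming bonds have made 39% of their change in bond order on average, and the structure has a synchronicity of 0.89 at the transition state. On the place of the saddle point along the path, the blind forecast that the transition state would be central does not hold: the saddle point is early.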